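The bonds to be made and broken stand in `COC(=O)O[C:9]1=[CH:2][CH:4]=[CH:3][C@H:1]1[SiH3:5]>>COC(=O)O[C:9]1=[CH:1][C@H:3]([SiH3:5])[CH:4]=[CH:2]1`: Si5-C3 forms and Si5-C1 breaks. The silyl group leaves C1 for C3. Around the ring the double bonds move as well: C1-C9 rises to a double bond and C4-C2 rises to a double bond, and C3-C4 drops to a single bond and C2-C9 drops to a single bond. The methoxycarbonyloxy group stays on C9. Both sides show a five-membered ring of carbon atoms. As drawn, from left to right, this step is a [1,5]-sigmatropic shift of a silyl group around a cyclopentadiene ring.

On which structures do the energies rest? One optimisation at B3LYP-D3(BJ)/def2-SVP located the saddle point and the minima on both sides, and every other level here is a single point on those structures. That leaves two open questions: how high is the barrier at each level, and by how much does it differ from the value at the level of the geometry?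

Start with the level of the geometry itself. Barriers are counted from the reactant at its lowest located minimum; unless something else is named they are given in electronic energy, in the gas phase, at B3LYP-D3(BJ)/def2-SVP. The step has a barrier of 15.1 kcal/mol in electronic energy above the reactant at its lowest located minimum at B3LYP-D3(BJ)/def2-SVP in the gas phase. For the step as a whole the calculation has a reaction energy of -0.3 kcal/mol in electronic energy between the separate, relaxed molecules of the two sides at B3LYP-D3(BJ)/def2-SVP in the gas phase.

What does the single point at B3LYP/def2-SVP give? The same saddle point there carries a barrier of 15.3 kcal/mol in electronic energy above the reactant at its lowest located minimum at B3LYP/def2-SVP//B3LYP-D3(BJ)/def2-SVP in the gas phase. The two sides are linked by a reaction energy of -1.4 kcal/mol in electronic energy between the separate, relaxed molecules of the two sides at B3LYP/def2-SVP//B3LYP-D3(BJ)/def2-SVP in the gas phase. Going from B3LYP-D3(BJ)/def2-SVP to B3LYP/def2-SVP//B3LYP-D3(BJ)/def2-SVP, in electronic energy in the gas phase, moves the barrier, counted from the reactant at its lowest located minimum, by 0.2 kcal/mol, which counts as about the same.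

Next comes another functional on the same basis set. What stands at PBE0-D3(BJ)/def2-SVP? This single point yields a barrier of 12.6 kcal/mol in electronic energy above the reactant at its lowest located minimum at PBE0-D3(BJ)/def2-SVP//B3LYP-D3(BJ)/def2-SVP in the gas phase. For the two sides it yields a reaction energy of -0.6 kcal/mol in electronic energy between the separate, relaxed molecules of the two sides at PBE0-D3(BJ)/def2-SVP//B3LYP-D3(BJ)/def2-SVP in the gas phase. Going from B3LYP-D3(BJ)/def2-SVP to PBE0-D3(BJ)/def2-SVP//B3LYP-D3(BJ)/def2-SVP, in electronic energy in the gas phase, lowers the barrier, counted from the reactant at its lowest located minimum, by 2.5 kcal/mol.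

The final single point changes both the functional and the basis set. What does ωB97X-D/6-311+G(d,p) give for the step? The saddle point carries a barrier of 15.4 kcal/mol in electronic energy above the reactant at its lowest located minimum at ωB97X-D/6-311+G(d,p)//B3LYP-D3(BJ)/def2-SVP in the gas phase. The two sides are linked by a reaction energy of -0.8 kcal/mol in electronic energy between the separate, relaxed molecules of the two sides at ωB97X-D/6-311+G(d,p)//B3LYP-D3(BJ)/def2-SVP in the gas phase. Going from B3LYP-D3(BJ)/def2-SVP to ωB97X-D/6-311+G(d,p)//B3LYP-D3(BJ)/def2-SVP, in electronic energy in the gas phase, moves the barrier, counted from the reactant at its lowest located minimum, by 0.3 kcal/mol, which counts as about the same.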